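The bonds to make and break, by their labels, come from this drawing of one molecule turning into an isomer: `C[c:1]1o[n:5][c:7](N)[c:6]1C>>C[C@:1]12O[N:5]1[C:7](N)=[C:6]2C`. The class of this step gathers steps that start from one molecule, drawn from two public data sets and recomputed alike, in each of which, as here, a carbon-nitrogen bond forms, an aromatic carbon-carbon bond becomes a double bond, an aromatic carbon-carbon bond becomes a single bond, an aromatic carbon-nitrogen bond becomes a single bond, an aromatic carbon-oxygen bond becomes a single bond and an aromatic nitrogen-oxygen bond becomes a single bond. The class takes in which changing bonds share an atom and leaves out all else in a structure; in size the members go up to 10 non-hydrogen atoms.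

The bond to make is C1-N5, a link straight across the five-membered ring, between two atoms that have the ring oxygen on one side and C6 and C7 on the other. C1-C6 drops to a single bond, C7-N5 drops to a single bond, and C7-C6 rises to a double bond. The reactant is an isoxazole, its aromatic ring running C1, the ring oxygen, N5, C7, C6 and back to C1. C1 carries a methyl group, C6 carries another methyl group, C7 carries an amino group, and N5 carries no substituent. The product is a bicycle: a three-membered ring of C1, N5 and the oxygen shares the new C1-N5 bond with a four-membered ring of C1, C6, C7 and N5. C1 is now a stereocentre bearing its methyl group, the oxygen, N5 and C6, and N5 now bears three ring bonds, to C1, C7 and the oxygen.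

Gas phase, electronic energies, barriers from the minimum at the reactant end of the path; the geometries come from B3LYP-D3(BJ)/def2-SVP. Between B3LYP/def2-SVP and B3LYP-D3(BJ)/def2-SVP this step's barrier moves by +0.8 kcal/mol: from 90.8 kcal/mol to 91.6 kcal/mol. Of its class 33 steps are computed alike: for them that move has a median of +0.4 kcal/mol, and eight of ten lie between 0.0 kcal/mol and +0.7 kcal/mol: this step lies over the upper end of that span. A small median move, +0.4 kcal/mol: the allowance is what to mind; the barrier at B3LYP-D3(BJ)/def2-SVP of a next step computed alike is estimated by its barrier at B3LYP/def2-SVP with the class's median added, give or take 0.4 kcal/mol: it held in eight of ten or more of these steps. Taken as it is, this step's barrier at B3LYP/def2-SVP misses the one at B3LYP-D3(BJ)/def2-SVP by 0.8 kcal/mol; adding the median gives 91.2 kcal/mol and leaves 0.4 kcal/mol: within the allowance; that allowance is the span's longer side from the median: a step can lie beyond the end nearer the median and within the allowance. The 33 steps counted include this step.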